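Student: If a paper quotes one barrier for this ring opening, how far does that number depend on the level it was taken at?

Tutor: Let us begin with the structures as drawn. The reactant `C[C-:4]1[NH:2][C@:5]1(N)[C:1](N)=[NH2+]` holds a three-membered ring made of C4, N2 and C5. C4 bears a methyl group and a formal negative charge. N2 carries one hydrogen. C5 bears an amino group and is joined to C1, which lies outside the ring and carries an amino group and a positively charged iminium nitrogen. In the product `[H]/[N:2]=[C:4](\C)[C:5](N)=[C:1](N)N` the ring is gone. C5-N2 breaks, and this is the only bond that is lost. C4-N2 rises to a double bond, which turns N2 into an imine nitrogen still holding its hydrogen. C5-C1 rises to a double bond as well, and both formal charges vanish, leaving C1 with two plain amino groups. At the saddle point C4, N2 and C5 form the ring of reacting atoms, while C5-C1 changes outside it.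

The saddle point and the minima on both sides of it were optimised at B3LYP-D3(BJ)/def2-SVP; every other level is a single point on those geometries. What is open, then? How high is the climb from the reactant minimum? What does the dispersion term do to it? What does each of the other levels do to it?

A convention comes before any energy: what follows is electronic energy at B3LYP-D3(BJ)/def2-SVP in the gas phase wherever nothing else is named, with each barrier counted from the minimum at the reactant end of the path.

The shifts come before the barriers. Within the geometry's own level, at B3LYP-D3(BJ)/def2-SVP, in electronic energy, the D3(BJ) dispersion term moves the barrier, counted from the minimum at the reactant end of the path, by 0.2 kcal/mol, which counts as about the same. Next in line is a different functional with a different basis set: going from B3LYP-D3(BJ)/def2-SVP to M06-2X/def2-TZVP//B3LYP-D3(BJ)/def2-SVP, in electronic energy in the gas phase, raises the barrier, counted from the minimum at the reactant end of the path, by 1.7 kcal/mol. For the remaining level, going from B3LYP-D3(BJ)/def2-SVP to ωB97M-V/def2-TZVP//B3LYP-D3(BJ)/def2-SVP, in electronic energy in the gas phase, moves the barrier, counted from the minimum at the reactant end of the path, by 0.9 kcal/mol, which counts as about the same.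

Now the barriers themselves, in that same order of levels. For the opening of the ring at C5-N2, the barrier in electronic energy above the minimum at the reactant end of the path in the gas phase, always with the saddle point and the minima on both sides as optimised at B3LYP-D3(BJ)/def2-SVP, comes to 5.0 kcal/mol at B3LYP-D3(BJ)/def2-SVP, 4.7 kcal/mol at B3LYP/def2-SVP, 6.7 kcal/mol at M06-2X/def2-TZVP and 5.9 kcal/mol at ωB97M-V/def2-TZVP.

You also asked what lies at the product end of the path. At the geometry's own level the calculation finds a reaction energy in electronic energy between the minima at the two ends of the path at B3LYP-D3(BJ)/def2-SVP in the gas phase that comes to -69.8 kcal/mol. With the dispersion term left out there is a reaction energy in electronic energy between the minima at the two ends of the path at B3LYP/def2-SVP//B3LYP-D3(BJ)/def2-SVP in the gas phase that comes to -69.8 kcal/mol. The third level has a reaction energy in electronic energy between the minima at the two ends of the path at M06-2X/def2-TZVP//B3LYP-D3(BJ)/def2-SVP in the gas phase that comes to -69.4 kcal/mol. The fourth yields a reaction energy in electronic energy between the minima at the two ends of the path at ωB97M-V/def2-TZVP//B3LYP-D3(BJ)/def2-SVP in the gas phase that comes to -71.2 kcal/mol.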